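Which bonds form and which change their order when the two molecules of `F/[CH:2]=[CH:4]/[CH:7]=[CH2:8].CC(C)[CH:1]=[O:3]>>CC(C)[C@@H:1]1[CH2:8][CH:7]=[CH:4][C@@H:2](F)[O:3]1` join into one, and what sits at the atoms that react?

The ring of atoms in which the bonds change has six members, running C1, C8, C7, C4, C2, O3 and back to C1. As drawn, from left to right, this step is a hetero-Diels-Alder reaction of a diene with a heterodienophile.

The diene is `[CH2:8]=[CH:7]/[CH:4]=[CH:2]/F`, a chain of four carbons in the sequence C8, C7, C4, C2, drawn with double bonds at C8-C7 and C4-C2. C8 is a methylene end, and C2 carries a fluorine atom. The heterodienophile is `CC(C)[CH:1]=[O:3]`, an aldehyde with its double bond at C1-O3, and C1 carries an isopropyl group. The product side holds one molecule, `CC(C)[C@@H:1]1[CH2:8][CH:7]=[CH:4][C@@H:2](F)[O:3]1`, with O3 as the single oxygen of its ring. One new bond is C8-C1, a carbon-carbon bond from the methylene end of the diene to the aldehyde carbon. The other is C2-O3, a carbon-oxygen bond from the fluorine-bearing carbon to the aldehyde oxygen. C8-C7 drops to a single bond. C4-C2 drops to a single bond. C1-O3 drops to a single bond. C7-C4 rises to a double bond. C1 and C2 are stereocentres in the product, each drawn with a defined configuration, and C2 now carries the fluorine atom and O3 on one carbon.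

Throughout this class two molecules become one; a single level serves throughout, B3LYP-D3(BJ)/def2-SVP in the gas phase, for geometries and harmonic frequencies too; both reaction energies are differences between the separate, relaxed molecules of the two sides, product side less reactant side. This step's reaction energy is -34.0 kcal/mol in electronic energy and -28.5 kcal/mol with zero-point energy: a correction of +5.5 kcal/mol. Joining two molecules into one turns part of their free motion into vibrations; each vibration holds zero-point energy even at absolute zero, and the product side carries more of that energy. Over 22,029 computed steps of every class in which two molecules become one (up to 28 non-hydrogen atoms), the median correction is +4.5 kcal/mol, four in five from +3.4 kcal/mol to +5.6 kcal/mol; so a step of no known class is estimated by its electronic reaction energy plus 4.5 kcal/mol, with 1.1 kcal/mol as the margin. That count is mostly of cycloadditions, though, and a whole class of any kind can lie outside its margin. In this one class 648 steps are counted: median correction +5.0 kcal/mol, four fifths of them between +3.4 kcal/mol and +5.7 kcal/mol; the step told here stands inside that range. To estimate the reaction energy with zero-point energy of a further step of this class, add 5.0 kcal/mol to its electronic reaction energy and allow 1.6 kcal/mol (how far that range reaches from its median); what the margin covers is the correction's spread, not the error of a reaction energy. Worked on this step, the rule by the count of molecules gives -29.5 kcal/mol; computed: -28.5 kcal/mol; 1.0 kcal/mol apart, inside the count's margin of 1.1 kcal/mol. By the class's median, -34.0 kcal/mol plus 5.0 kcal/mol, the estimate for this step is -29.0 kcal/mol: a gap of 0.5 kcal/mol to the computed -28.5 kcal/mol, inside the class's margin of 1.6 kcal/mol; of the two the class's rule lands nearer.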